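A: `Cc1ccc[c:1](-[c:4]2nn(C(=S)Nc3cccc(C#N)c3)[cH:7][c:6]2-[c:3]2[c:5]3ccccc3nc[cH:8]2)n1` is compound P. Take the methyl group as the far end: it sits on a pyridine, and that pyridine is bonded to a pyrazole. The pyrazole nitrogen beside C7 holds a thiourea, whose other nitrogen carries a benzene ring with a cyano group. Walking round the pyrazole we reach C6, bonded to C3 of a quinoline. The neural network potential OrbMol v2 yielded both geometries and energies.

B: What flanks C6-C3?

A: Of the four atoms beside the axis of compound P, C4 bears an aryl ring, C7 bears a hydrogen, C5 belongs to a fused ring and C8 bears a hydrogen. In the flat form of compound P C4 lines up with C8, and C7 with C5.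

B: Next comes `CCNC(=O)Nc1c[c:13](-[c:17]2nc(C(F)(F)F)cs2)[c:15](-[c:10]2[cH:14]c3ncccc3n[c:16]2[N:11]2C[C@H]3CCC[C@@H](C2)N3)[cH:9]n1`, compound Q. Here the walk begins at the ethyl group of a urea, and the urea sits on a pyridine. Along that ring we reach C15, bonded to C10 of a naphthyridine, a pair of fused pyridine rings. The outer groups are a thiazole with a trifluoromethyl group and a bridged bicyclic diamine. Of the four atoms beside the axis of compound Q, C9 bears a hydrogen, C13 bears an aryl ring, C14 bears a hydrogen and C16 bears a nitrogen substituent. In the flat form of compound Q C13 lines up with C14, and C9 with C16.

A: Last is `Fc1cc[c:23](-[c:21]2nc(-c3ccccc3)[nH:26][c:20]2-[c:22]2[cH:18]cnc3[nH]cc[c:25]32)[cH:24]c1`, compound R. From the fluorine end, a fluorophenyl ring leads to an imidazole, which has a phenyl group on the carbon between its nitrogens. C20 of that imidazole is bonded to C22 of an azaindole, a pyridine fused to a pyrrole. Around C20-C22 of compound R, C25 belongs to a fused ring, C18 bears a hydrogen, C21 bears an aryl ring and N26 bears a hydrogen. In the flat form of compound R C21 lines up with C18, and N26 with C25.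

B: And the motion?

A: The step, each time, is the passage of two linked aromatic rings through a common plane. The twist about C6-C3 of compound P reads 0° in the transition state, against about 65° at the start and about 70° at the end. The group joined through C1-C4 of compound P turns as well. At the start the angle between the two ring planes of compound Q is about 70°, at the transition state 4°, at the end about 65°. C13-C17 of compound Q turns as well on the way, and a turn about C16-N11 of compound Q comes with the motion. The angle between the two ring planes of compound R reads 3° in the transition state, against about 40° at the start and about 40° at the end. C23-C21 of compound R turns as well on the way. The potential approximates ωB97M-V in def2-TZVPD.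

B: How do the barriers rank?

A: The measure is gas-phase electronic energy, from the starting form. The computation returns a saddle point 4.4 kcal/mol above the start for compound R. It then gives a saddle point 12.4 kcal/mol above the start for compound P and a climb of 17.4 kcal/mol to the saddle point for compound Q. Each barrier comes from one starting conformer only.

B: And the final forms?

A: The end of compound R lies at 0.0 kcal/mol against the start, which counts as level. The end of compound P lies 1.9 kcal/mol above the start. Counted from the start, the final form of compound Q is 1.5 kcal/mol higher. A single transition state was computed per molecule, and more may exist.

B: What are the contacts at the top?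

A: At the transition state, where C4 of compound P meets C8, C1···H8 is down to 2.26 Å. Where C13 of compound Q passes C14, C17···H14 closes to 2.19 Å at the saddle. The molecules differ in more than the groups next to the axis. On the edge where C21 of compound R faces C18, the closest contact at the saddle point is C24···H18 at 2.49 Å.

B: Then the order reads as follows.

A: Ranked by rising barrier: compound R, compound P, compound Q.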